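How high is the barrier of this step, and what does the word barrier stand for when one saddle point can be quoted in several ways?

In `CCC[C@@H:8]([CH:7]=[CH2:2])[O:1][C:5](OC)=[CH2:6]>>CCC/[CH:8]=[CH:7]/[CH2:2][CH2:6][C:5](OC)=[O:1]`, C8 carries a propyl group and is bonded to O1 and to C7, the inner carbon of a vinyl group whose outer end is C2. C5 carries a methoxy group and is bonded to O1 and to the methylene end C6.

As drawn, from left to right, this step is a Claisen-type [3,3]-sigmatropic rearrangement of an allyl vinyl or allyl aryl ether, sulfide or amine.

The new bond C6-C2 forms while O1-C8 breaks. C5-O1 and C8-C7 each rise to a double bond, and C6-C5 and C7-C2 each drop to a single bond. At the transition state the reacting atoms form a ring of six atoms, in a boat.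

The forecaster reasoned that the methoxy group on C5 should help the new bond at C6 form. The forecaster reasoned that a boat ring should cost more energy than a chair ring, with the forming and breaking bonds eclipsed. The barrier was thus expected to sit above that of a chair path. The whole step was expected to run downhill. The forecaster reasoned that a strong carbonyl double bond and a new carbon-carbon single bond should outweigh the carbon-carbon double bond and ether-type carbon-oxygen single bond that are lost. The forecaster thought that the internal alkene should add a little to this.

What follows is electronic energy at ωB97M-V/def2-TZVP on geometries from B3LYP-D3(BJ)/def2-SVP in the gas phase wherever nothing else is named, with each barrier counted from the reactant at its lowest located minimum.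

For this saddle point the calculation finds a barrier in electronic energy above the reactant at its lowest located minimum at ωB97M-V/def2-TZVP//B3LYP-D3(BJ)/def2-SVP in the gas phase that comes to 26.7 kcal/mol. The blind forecast of 32.0 kcal/mol for the barrier in electronic energy above the reactant at its lowest located minimum at ωB97M-V/def2-TZVP//B3LYP-D3(BJ)/def2-SVP in the gas phase came out 5.3 kcal/mol too high.

Zero-point energy is the vibrational energy that a molecule keeps even at absolute zero, and bare electronic energy leaves it out. With that term included, the step has a barrier in electronic energy with zero-point energy above the reactant at its lowest located minimum at ωB97M-V/def2-TZVP//B3LYP-D3(BJ)/def2-SVP in the gas phase that comes to 25.2 kcal/mol. Enthalpy comes next, as a barrier in enthalpy above the reactant at its lowest located minimum at ωB97M-V/def2-TZVP//B3LYP-D3(BJ)/def2-SVP in the gas phase that comes to 25.0 kcal/mol. The step then shows a barrier in free energy (harmonic, 1 atm) above the reactant at its lowest located minimum at ωB97M-V/def2-TZVP//B3LYP-D3(BJ)/def2-SVP in the gas phase that comes to 26.2 kcal/mol. A separate treatment of the low modes yields a barrier in free energy (low modes after Grimme, 1 atm) above the reactant at its lowest located minimum at ωB97M-V/def2-TZVP//B3LYP-D3(BJ)/def2-SVP in the gas phase that comes to 25.6 kcal/mol. The standard state is the last term on the list, and the harmonic treatment there has a barrier in free energy (harmonic, 1 M) above the reactant at its lowest located minimum at ωB97M-V/def2-TZVP//B3LYP-D3(BJ)/def2-SVP in the gas phase that comes to 26.2 kcal/mol. The low-mode treatment there has a barrier in free energy (low modes after Grimme, 1 M) above the reactant at its lowest located minimum at ωB97M-V/def2-TZVP//B3LYP-D3(BJ)/def2-SVP in the gas phase that comes to 25.6 kcal/mol.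

The next question is what the method contributes while the structures stay fixed. Side by side, on the geometries optimised at B3LYP-D3(BJ)/def2-SVP, the saddle point's and those of the minima on both sides, the barrier in electronic energy above the reactant at its lowest located minimum in the gas phase comes to 21.1 kcal/mol at B3LYP-D3(BJ)/def2-SVP, 22.6 kcal/mol at PBE0-D3(BJ)/def2-TZVP, 25.9 kcal/mol at ωB97X-D/def2-TZVP and 26.7 kcal/mol at ωB97M-V/def2-TZVP. Going from B3LYP-D3(BJ)/def2-SVP to PBE0-D3(BJ)/def2-TZVP//B3LYP-D3(BJ)/def2-SVP, in electronic energy in the gas phase, raises the barrier, counted from the reactant at its lowest located minimum, by 1.5 kcal/mol. Next, going from B3LYP-D3(BJ)/def2-SVP to ωB97X-D/def2-TZVP//B3LYP-D3(BJ)/def2-SVP, in electronic energy in the gas phase, raises the barrier, counted from the reactant at its lowest located minimum, by 4.9 kcal/mol.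

Where does the step lead? The path closes with a -38.8 kcal/mol reaction energy in electronic energy between the minima at the two ends of the path at ωB97M-V/def2-TZVP//B3LYP-D3(BJ)/def2-SVP in the gas phase. The same pair of minima shows a -38.6 kcal/mol reaction energy in electronic energy between the minima at the two ends of the path at B3LYP-D3(BJ)/def2-SVP in the gas phase. The step also has a -35.1 kcal/mol reaction energy in electronic energy between the separate, relaxed molecules of the two sides at ωB97M-V/def2-TZVP//B3LYP-D3(BJ)/def2-SVP in the gas phase. The blind forecast of -28.0 kcal/mol for the reaction energy in electronic energy between the separate, relaxed molecules of the two sides at ωB97M-V/def2-TZVP//B3LYP-D3(BJ)/def2-SVP in the gas phase came out 7.1 kcal/mol too high.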